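Which atoms of this molecule become bonded to each other, and what does each of them carry?

Start with the drawing itself, which puts a label on every reacting atom: `C[C:6]#[N+:5][CH-:8]/[C:9](C)=[N:7]/c1ccc(F)cc1>>C[c:6]1[n:5][cH:8][c:9](C)[n:7]1-c1ccc(F)cc1`. The step drawn here, read from left to right, is a ring closure of a C-imidoyl nitrile ylide to an imidazole.

Take the left side, `C[C:6]#[N+:5][CH-:8]/[C:9](C)=[N:7]/c1ccc(F)cc1`, and read along its open chain of five atoms: C6, N5, C8, C9 and N7. At one end, C6 carries a methyl group and is joined to N5 by a triple bond. N5 bears the formal positive charge, and its other neighbour is C8. C8 bears the formal negative charge and a single hydrogen. C9 carries a methyl group of its own and is joined to C8 by a single bond. At the other end, N7 is double-bonded to C9 and carries a phenyl ring with a fluorine at the para position. The two ends of the chain, C6 and N7, are unconnected in the reactant.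

Now compare the two sides of the arrow. One new bond forms: C6-N7 closes the chain. Nothing breaks, and the bonds of the chain change only in order. C8-C9, a single bond as drawn, gains double-bond character. C9-N7, a double bond in the reactant, and C6-N5, a triple bond there, both become ring bonds of the product.

The product `C[c:9]1[cH:8][n:5][c:6](C)[n:7]1-c1ccc(F)cc1` holds a new five-membered ring of three carbons and two nitrogens, and neither formal charge remains. In that ring, N7 bears the fluorophenyl group and is bonded to C6 and C9, each with its methyl group, while C8 keeps its hydrogen and N5 carries no substituent.

Geometries from B3LYP-D3(BJ)/def2-SVP; on them electronic energies in the gas phase, barriers from the reactant at its lowest located minimum. At B3LYP-D3(BJ)/def2-SVP this step's barrier is 1.4 kcal/mol, at B3LYP-D3(BJ)/def2-TZVP 1.9 kcal/mol: a move by +0.5 kcal/mol. Eight of ten of the 42 steps of its class computed alike show a move between -0.1 kcal/mol and +0.7 kcal/mol, with a median of +0.4 kcal/mol: this step lies inside that span. Between B3LYP-D3(BJ)/def2-SVP and B3LYP-D3(BJ)/def2-TZVP the class's median move is small, +0.4 kcal/mol: on a next step of this class computed alike it is the allowance that counts: 0.5 kcal/mol around the barrier at B3LYP-D3(BJ)/def2-SVP with the median added, as in eight of ten or more of these steps. For this step the sum is 1.8 kcal/mol and the barrier at B3LYP-D3(BJ)/def2-TZVP 1.9 kcal/mol: 0.1 kcal/mol apart, within the allowance; without the median added the miss is 0.5 kcal/mol; this step is itself among the 42 steps counted.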